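How high is the barrier for this step on copper? Here is the step, start and end in one drawing: `[CuH:1]<-1(<-[C]2N(c3c(C)cc(C)cc3C)CCN2c2c(cc(C)cc2C)C)<-[CH2:3]=[CH:4]1CN([C@H]1CCc2c1cccc2)C1c2c(cccc2)C(C=1)=O>>[Cu:1]([CH2:3][CH2:4]CN([C@H]1CCc2ccccc21)C1=CC(c2ccccc21)=O)<-[C]1N(c2c(cc(cc2C)C)C)CCN1c1c(cc(cc1C)C)C`

The step is the shift of a hydride from copper to the inner carbon of a bound alkene. Start with what sits on the metal. In the starting complex Cu1 bears a dimesityl imidazolidinylidene carbene. Besides the carbene, Cu1 holds H1 and also the alkene C3-C4, side-on. C3 is the end carbon of that alkene, a methylene. C4 carries a methylene group that leads to an amine nitrogen, and that nitrogen bears two ring systems, each a five-membered ring fused to a benzene ring. One of them holds a ketone and a ring alkene. The other holds the only stereocentre drawn, on the ring carbon bonded to the amine nitrogen. None of that far part takes any visible role in the drawing; the atoms to watch are the labelled ones. As the drawing has it, C4-H1 forms while Cu1-H1 and Cu1-C4 break.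

Now for what the drawing leaves open. Which carbon ends up on copper, and who decided that? The drawing fixed the direction of addition, the calculation did not find it, and the direction with Cu1 on C4 is not told here. Did any other part of the molecule get a try? No other reactive group of the molecule was tried. Which spin state applies along the way? The complex was computed as a singlet throughout. Both energies and geometries were computed with OrbMol v2, a neural network potential; it was trained to reproduce ωB97M-V/def2-TZVPD, and geometries and energies carry a correction from a small network, which learned at that level from related steps but from none that leave copper on the end carbon.

On to the shape, label by label. In the first minimum Cu1-H1 is 1.57 Å, at the transition state 1.60 Å. In the first minimum Cu1-C4 is 2.05 Å, at the saddle point 2.03 Å. C4-C3 is 1.38 Å in the first minimum and 1.45 Å in the transition structure. Now the new contact. C4-H1 measures 1.61 Å in the transition state. In the second minimum, the drawing has Cu1 holding C3 and the carbene, an alkyl copper. No bond lengths are quoted for the end, as too few were checked.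

Last, the energies. Gas-phase electronic energy is meant, measured from the first minimum. The step has a 12.3 kcal/mol barrier. A single starting conformer stands behind the barrier. The second minimum sits 21.1 kcal/mol below the first, and the profile carries a barrier of 33.4 kcal/mol for the way back. One note to keep beside all of these energies. Zero-point energy is left out of the electronic energies, and a hydrogen moves in this step.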